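The oxazol-2-yl member is `[BH3-:3][NH3+:1].c1ccc(/[CH:7]=[N:8]/c2ncco2)cc1>>[BH2:3][NH2:1].c1ccc([CH2:7][NH:8]c2ncco2)cc1`, and the 2-furyl member is `[BH3-:3][NH3+:1].c1ccc(/[CH:7]=[N:8]/c2ccco2)cc1>>[BH2:3][NH2:1].c1ccc([CH2:7][NH:8]c2ccco2)cc1`. The two reactions shown share their class: either one, taken from left to right as drawn, is a transfer of two hydrogens from an amine borane to an imine.

Both the oxazol-2-yl member and the 2-furyl member start from one amine borane, in which B3 is bonded to N1, with H3 among the three hydrogens on B3 and H1 among the three on N1. Its partner on the left-hand side is an imine with a double bond between C7 and N8; C7 bears a phenyl ring and one hydrogen, and N8 bears a five-membered ring. The right-hand side of each reaction holds aminoborane, with two hydrogens each on B3 and N1, and a secondary amine, in which C7 is a methylene carbon and N8 bears the former H1. H3-C7 and H1-N8 are the new bonds. B3-H3 and H1-N1 are gone. C7-N8 drops to a single bond. The one group changed is the ring on N8: oxazol-2-yl in the oxazol-2-yl member, 2-furyl in the 2-furyl member. Each ring has an oxygen beside its attachment carbon; the other neighbour of that carbon is a ring nitrogen in the oxazol-2-yl member and a ring carbon bearing hydrogen in the 2-furyl member. On both sides of each reaction the ring sits directly on N8, an atom whose bonds change, and its attachment carbon lies two bonds from C7.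

Both reaction energies are defined alike: the difference between the separate, relaxed molecules of the two sides, with the left-hand side subtracted; the reaction energies compared come from the single level B3LYP-D3(BJ)/def2-SVP, for the gas phase; lower means more negative or less positive, and a lower member is named only where the two differ by more than 1.0 kcal/mol; reactants and products keep the structures optimised at B3LYP-D3(BJ)/def2-SVP, where their harmonic frequencies are computed as well; free energy is meant at 298.15 K, with each molecule as an ideal gas at 1 atm. In electronic energy, -27.1 kcal/mol is computed as the reaction energy of the oxazol-2-yl member, -20.7 kcal/mol as that of the 2-furyl member, so that the oxazol-2-yl member lies 6.4 kcal/mol lower. The oxazol-2-yl member's reaction energy in free energy amounts to -25.8 kcal/mol, the 2-furyl member's to -19.8 kcal/mol; the oxazol-2-yl member's reaction energy is the lower of the two, by 6.0 kcal/mol. Run the 2-furyl member's reaction forwards and the oxazol-2-yl member's backwards, on paper: the energy of that exchange is the 2-furyl member's reaction energy less the oxazol-2-yl member's. The step from electronic energy to free energy changes the reaction energy of the oxazol-2-yl member by +1.3 kcal/mol and that of the 2-furyl member by +0.9 kcal/mol: the difference goes from +6.4 kcal/mol to +6.0 kcal/mol, a change of 0.4 kcal/mol. In this class, where 151 pairs of 125 reactions are counted, a pair's difference changes by a median of 0.4 kcal/mol, against 2.0 kcal/mol for a reaction energy alone, both as sizes; in eight pairs out of ten the change is 0.8 kcal/mol or less; 95 pairs can be ranked in electronic energy, and in free energy the ranking is unchanged in 83, reversed in none and lost, as too close, in 12; that count includes this pair. On a further pair from this class, estimate the difference in free energy by the one in electronic energy; eight times out of ten the two lie within 0.8 kcal/mol; in 83 of the 95 ranked pairs the lower member stays the same; for a single reaction energy the median shift is 2.0 kcal/mol, two times the difference's 0.4 kcal/mol or more; the counts compare one setting with the other and give no verdict on the harmonic treatment. This pair's own difference changes by 0.4 kcal/mol between the two settings, within the rule's 0.8 kcal/mol; and the oxazol-2-yl member keeps the lower reaction energy from electronic energy to free energy.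

How often such an estimate holds was counted on some computed cases of the class; for further cases it may hold less often.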